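`c1ccc([C:6]#[N+:2][S-:4])cc1.Br[C:1]#[CH:3]>>Br[c:1]1[c:6](-c2ccccc2)[n:2][s:4][cH:3]1`

`Fc1ccccc1[C:6]#[N+:2][S-:4].Br[C:1]#[CH:3]>>Fc1ccccc1-[c:6]1[n:2][s:4][cH:3][c:1]1Br`

The two reactions shown share their class: either one, taken from left to right as drawn, is a 1,3-dipolar cycloaddition of a nitrile sulfide to an alkyne.

Single change between the two: the 2-fluorophenyl member has a fluorine on one ring carbon of the aryl group, and the phenyl member has a hydrogen there. Left-hand side of each reaction: two molecules. One is the nitrile sulfide, a chain C6, N2, S4 with a triple bond C6-N2, a positive formal charge on N2, a negative formal charge on S4 and the aryl group on C6. The other is bromoacetylene, with a triple bond C1-C3, bromine on C1 and hydrogen on C3. Right-hand side of each: one neutral molecule with a new five-membered ring. Its ring atoms run C1, C6, N2, S4, C3 and back to C1. New bonds: C6-C1 and S4-C3, and no bond breaks. C6-N2 and C1-C3, triple on the left, are plain ring bonds on the right, and the two formal charges are gone. Position of the change, on each side: the aryl group stands directly on C6, an atom whose bonds change. The fluorine is further off, on the ring carbon next to the one bonded to C6.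

What is compared throughout is the electronic reaction energy in the gas phase; right-hand side less left-hand side, taken between the separate, relaxed molecules of the two sides: that is either member's reaction energy; lower means further towards the negative; at 1.0 kcal/mol or less apart, two reaction energies are too close to call; at neither level is a structure relaxed again: reactants and products stand as optimised at B3LYP-D3(BJ)/def2-SVP.

The reaction energies at M06-2X/def2-TZVP are -82.7 kcal/mol (the phenyl member) and -83.6 kcal/mol (the 2-fluorophenyl member), 0.9 kcal/mol from each other: no lower member is named.

The phenyl member has a reaction energy of -89.9 kcal/mol at ωB97M-V/def2-TZVP, the 2-fluorophenyl member one of -91.1 kcal/mol: a difference of 1.2 kcal/mol, and the 2-fluorophenyl member lies lower.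

Run the 2-fluorophenyl member's reaction forwards and the phenyl member's backwards, on paper: the energy of that exchange is the 2-fluorophenyl member's reaction energy less the phenyl member's.

Between M06-2X/def2-TZVP and ωB97M-V/def2-TZVP the shifts in reaction energy are -7.2 kcal/mol for the phenyl member, -7.5 kcal/mol for the 2-fluorophenyl member; with its sign, the difference is -0.9 kcal/mol before and -1.2 kcal/mol after the change, 0.3 kcal/mol apart.

For this class the count runs over 434 pairs, which draw on 325 reactions: a reaction energy shifts by 7.1 kcal/mol in the median, a difference by 0.2 kcal/mol (sizes only); eight in ten differences change by 0.6 kcal/mol at most; a lower member is named at M06-2X/def2-TZVP in 235 pairs; at ωB97M-V/def2-TZVP that member stays lower in 222, gives way in none, and the call is too close in 13; the pairs counted for the class include this pair.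

For one more pair from the class, the difference at M06-2X/def2-TZVP serves as the estimate at ωB97M-V/def2-TZVP, to within 0.6 kcal/mol eight times out of ten; the lower member stays the lower in 222 of 235 pairs that can be ranked; one reaction energy alone shifts by 7.1 kcal/mol in the median, at least double the 0.2 kcal/mol of a difference; agreement between the two settings is counted; the accuracy of either level is a separate matter.

The rule, applied to this pair, misses by 0.3 kcal/mol, within the 0.6 kcal/mol allowed; the call is too close at M06-2X/def2-TZVP; at ωB97M-V/def2-TZVP the lower reaction energy belongs to the 2-fluorophenyl member.

How often such an estimate holds was counted on some computed cases of the class; for further cases it may hold less often.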